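`O=[S:6]1(=O)[CH2:9][CH:1]=[CH:2][C@@H:8]1c1ccco1`

C9-S6 and C8-S6 have to break. Both belong to the five-membered ring of `O=[S:6]1(=O)[CH2:9][CH:1]=[CH:2][C@@H:8]1c1ccco1`, which holds S6, C9, C1, C2 and C8 and carries a furan ring on C8. C9-C1 rises to a double bond, C2-C8 rises to a double bond, and C1-C2 drops to a single bond. Sulfur leaves as `O=S=O`, and the carbon chain remains as the diene `C=C/C=C\c1ccco1`.

The saddle point of this step and the minima on both sides were optimised at B3LYP-D3(BJ)/def2-SVP in gas phase. Every other level named here is a single point on those geometries. How high is the barrier at each level, what reaction energy stands beside it, and how far do the numbers differ from level to level?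

The geometry's own level comes first, and energies are given in electronic energy at B3LYP-D3(BJ)/def2-SVP in the gas phase, unless something else is named, and a barrier is counted from the reactant at its lowest located minimum. The calculation finds a 17.0 kcal/mol barrier in electronic energy above the reactant at its lowest located minimum at B3LYP-D3(BJ)/def2-SVP in the gas phase. Beside it stands a reaction energy in electronic energy between the separate, relaxed molecules of the two sides at B3LYP-D3(BJ)/def2-SVP in the gas phase that comes to 1.3 kcal/mol.

What does the basis set of B3LYP-D3(BJ)/6-31G(d) give, with the functional kept? In the calculation the step meets a 19.2 kcal/mol barrier in electronic energy above the reactant at its lowest located minimum at B3LYP-D3(BJ)/6-31G(d)//B3LYP-D3(BJ)/def2-SVP in the gas phase. The two sides are separated by a reaction energy in electronic energy between the separate, relaxed molecules of the two sides at B3LYP-D3(BJ)/6-31G(d)//B3LYP-D3(BJ)/def2-SVP in the gas phase that comes to 4.9 kcal/mol. Going from B3LYP-D3(BJ)/def2-SVP to B3LYP-D3(BJ)/6-31G(d)//B3LYP-D3(BJ)/def2-SVP, in electronic energy in the gas phase, raises the barrier, counted from the reactant at its lowest located minimum, by 2.2 kcal/mol.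

What stands at M06-2X/6-31G(d), the same basis set under another functional? The computed step has a 28.2 kcal/mol barrier in electronic energy above the reactant at its lowest located minimum at M06-2X/6-31G(d)//B3LYP-D3(BJ)/def2-SVP in the gas phase. Next to that comes a reaction energy in electronic energy between the separate, relaxed molecules of the two sides at M06-2X/6-31G(d)//B3LYP-D3(BJ)/def2-SVP in the gas phase that comes to 10.3 kcal/mol. Going from B3LYP-D3(BJ)/def2-SVP to M06-2X/6-31G(d)//B3LYP-D3(BJ)/def2-SVP, in electronic energy in the gas phase, raises the barrier, counted from the reactant at its lowest located minimum, by 11.2 kcal/mol.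

And M06-2X/6-311+G(d,p), which keeps that functional on a further basis set? Here the calculation returns a 26.8 kcal/mol barrier in electronic energy above the reactant at its lowest located minimum at M06-2X/6-311+G(d,p)//B3LYP-D3(BJ)/def2-SVP in the gas phase. The loss of sulfur dioxide carries a reaction energy in electronic energy between the separate, relaxed molecules of the two sides at M06-2X/6-311+G(d,p)//B3LYP-D3(BJ)/def2-SVP in the gas phase that comes to 8.8 kcal/mol. Going from B3LYP-D3(BJ)/def2-SVP to M06-2X/6-311+G(d,p)//B3LYP-D3(BJ)/def2-SVP, in electronic energy in the gas phase, raises the barrier, counted from the reactant at its lowest located minimum, by 9.8 kcal/mol.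

The third basis set under this functional belongs to M06-2X/def2-TZVP; what does it give? The ring opening now faces a 30.1 kcal/mol barrier in electronic energy above the reactant at its lowest located minimum at M06-2X/def2-TZVP//B3LYP-D3(BJ)/def2-SVP in the gas phase. With it goes a reaction energy in electronic energy between the separate, relaxed molecules of the two sides at M06-2X/def2-TZVP//B3LYP-D3(BJ)/def2-SVP in the gas phase that comes to 11.2 kcal/mol. Going from B3LYP-D3(BJ)/def2-SVP to M06-2X/def2-TZVP//B3LYP-D3(BJ)/def2-SVP, in electronic energy in the gas phase, raises the barrier, counted from the reactant at its lowest located minimum, by 13.1 kcal/mol.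

One functional remains, on that same basis set: what does ωB97M-V/def2-TZVP give for this saddle point? Computed for the step is a 33.1 kcal/mol barrier in electronic energy above the reactant at its lowest located minimum at ωB97M-V/def2-TZVP//B3LYP-D3(BJ)/def2-SVP in the gas phase. The products and the ring stand apart by a reaction energy in electronic energy between the separate, relaxed molecules of the two sides at ωB97M-V/def2-TZVP//B3LYP-D3(BJ)/def2-SVP in the gas phase that comes to 12.8 kcal/mol. Going from B3LYP-D3(BJ)/def2-SVP to ωB97M-V/def2-TZVP//B3LYP-D3(BJ)/def2-SVP, in electronic energy in the gas phase, raises the barrier, counted from the reactant at its lowest located minimum, by 16.1 kcal/mol.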